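Here is the step as drawn: `c1(O)c(c2oc3c(c2[c:3]c1OC[CH:5]=[CH2:8])COc1c-3ccc(O)c1)CC=C(C)C>>CC(C)=CCc1c(O)c2[c:3](c3c4COc5c(-c4oc13)ccc(O)c5)[C@@H:5]([CH2:8])CO2`. C3 is a ring carbon that carries no hydrogen and no substituent. Its neighbour in the ring bears the oxygen of the allyl group. That oxygen holds a methylene group, the methylene group is bonded to C5, and C5 carries one hydrogen and a double bond to the terminal carbon C8.

In kind, the step is a five-membered ring closure by an aryl radical on an allyl group.

Which bonds have to change? C5-C3 forms, and no bond breaks. C8-C5 drops to a single bond. Which carbon of the double bond does C3 meet? In the product C3 is bonded to C5, the inner carbon. The new ring takes in C3, C5, the methylene carbon, the oxygen and the ring carbon next to C3, and C8 stays outside it as a methylene group on C5.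

What do these two bonds look like at the transition state? The saddle point has C5-C3 at 2.29 Å in the transition state and a C8-C5 distance of 1.35 Å at the saddle.

And on either side of it? The reactant has C8-C5 of length 1.32 Å at the path's reactant end. The product has C5-C3 of length 1.52 Å in the path's last minimum and a C8-C5 distance of 1.48 Å at the product end of the path.

How high does the barrier lie, and where does the step finish? For the energies, the scale is gas-phase free energy (low modes treated after Grimme, at 298 K and 1 atm), from the reactant-side minimum. Behind both geometries and energies stands OrbMol v2, a neural network potential. The calculation shows a 3.2 kcal/mol barrier. As computed, the step has a reaction energy of -32.5 kcal/mol, between the path's two minima. A single starting conformer stands behind the barrier. The potential was trained to match ωB97M-V with def2-TZVPD.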